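Start with what the drawing itself can vouch for: `O=[N+]([O-])[C:3]1=[C:2](Cl)[C@H:5]2CC[C@@H:8]1[C:9]2=[O:6]>>[O+:6]#[C-:9].O=[N+]([O-])[C:3]1=[CH:8]CC[CH:5]=[C:2]1Cl`. On the left, C3 carries the nitro group and C2 carries a chlorine atom, and these two carbons share a double bond. Next to them stand the two bridgehead carbons, each with one hydrogen: C5 is bonded to C2, and C8 is bonded to C3. C9 is a carbonyl carbon, doubly bonded to O6 and joined to both C5 and C8. A chain of two methylene groups links C5 and C8 by a second route.

On the right stand two separate species. One is carbon monoxide, `[C-:9]#[O+:6]`, built from C9 and O6. The other, `O=[N+]([O-])[C:3]1=[CH:8]CC[CH:5]=[C:2]1Cl`, is a six-membered ring with two double bonds that still carries the nitro group and the chlorine atom. Set the two sides against each other and the list of changes can be read off. C5-C9 and C8-C9 break. C5-C2 and C3-C8 each rise to a double bond, while C2-C3 drops to a single bond. C9-O6 is drawn double on the left and triple on the right.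

The step drawn here, read from left to right, is a cheletropic loss of carbon monoxide from a cyclic ketone to a diene.

What does that drawing leave unsettled? Three things have to be known. How high does the path go, and can one method alone be trusted to say? Where along the path does the transition state lie? And do C5-C9 and C8-C9 break together or one after the other?

Each answer needs a number, and each number needs a convention. What follows is electronic energy at B3LYP-D3(BJ)/def2-SVP in the gas phase wherever nothing else is named, with each barrier counted from the minimum at the reactant end of the path. The bond orders are of Wiberg's kind, in the IAO basis.

On the climb, look at the two bonds that tie C9 to the bridgeheads: 26% into the stretch of the path in which the bonds change, the electronic energy at B3LYP-D3(BJ)/def2-SVP in the gas phase stands at 22.9 kcal/mol above the minimum at the reactant end of the path; C5-C9 is 1.95 Å long (bond order 0.61), C8-C9 is 1.72 Å long (0.78).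

What has to be known next is the top of the path. The calculation finds a barrier in electronic energy above the minimum at the reactant end of the path at B3LYP-D3(BJ)/def2-SVP in the gas phase that comes to 33.8 kcal/mol. Beside it stands a barrier in electronic energy above the minimum at the reactant end of the path at ωB97M-V/def2-TZVP//B3LYP-D3(BJ)/def2-SVP in the gas phase that comes to 36.7 kcal/mol.

Where does that top lie? The transition state comes at 52% of the stretch of the path in which the bonds change. And how is that position to be judged from the bonds themselves? Judged by how far the bond changes have come, the transition state is central. Is there any resting place on the way up or down? The path runs in one stage.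

Now the pair C5-C9 and C8-C9, each taken on its own. C5-C9 reaches half of its change at 41% of the stretch of the path in which the bonds change. C8-C9 reaches half of its change at 50% of that stretch.

What remains of the ties to C9 further along? Look again at the same two bonds: 99% into the stretch of the path in which the bonds change, the electronic energy at B3LYP-D3(BJ)/def2-SVP in the gas phase stands at 19.1 kcal/mol above the minimum at the reactant end of the path; C5-C9 is 2.69 Å long (bond order 0.05), C8-C9 is 2.60 Å long (0.05). At 99% of that stretch the path is not yet at its end: the energy there lies 11.6 kcal/mol above the minimum at the product end of the path. The calculation gives a reaction energy of 7.5 kcal/mol in electronic energy between the minima at the two ends of the path at B3LYP-D3(BJ)/def2-SVP in the gas phase.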